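In the diazo compound `COC(=O)[C:6](C#N)=[N+:7]=[N-:8]`, the carbon C6 carries a methyl ester group and a cyano group and is drawn with a double bond to N7; N7 bears the formal positive charge and the terminal N8 the formal negative charge. The other reactant, cyclopropene, `C1[CH:2]=[CH:3]1`, is a three-membered ring in which C2 and C3 share the double bond and each bears one hydrogen, with a methylene carbon closing the ring. C6 and N8 are the two ends of a three-atom chain, and C2 and C3 are the two ends of the double bond, so each end of the chain faces an alkene carbon as a bonding partner. The product as drawn is `COC(=O)[C@:6]1(C#N)[N:7]=[N:8][C@H:3]2C[C@@H:2]12`. Its connectivity has C6 bonded to C2 and N8 bonded to C3, so a five-membered ring of C6, N7, N8, C3 and C2 stands fused to the three-membered ring, the two rings sharing C2-C3. Two bonds form in this step, C6-C2 and N8-C3, and none breaks. C6-N7 drops to a single bond, and C2-C3 drops to a single bond. N7-N8 is drawn double on both sides of the arrow, and the formal charges are absent from the product. The ester and cyano groups stay on C6, which now has four bonds: to the two group carbons, to N7 and to C2. At the transition state the reacting atoms form a ring of five atoms, and the ester carbonyl group is s-trans to the C6-N7 bond.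

No structure was relaxed in a solvent: each number there rests on single points at the gas-phase geometries and is set against the gas phase; energies are electronic, at B3LYP-D3(BJ)/def2-SVP, the barrier counted from the complex of the two partners; 0.5 kcal/mol or less counts as about the same. For this addition of C6 and N8 across the double bond, the calculation finds a barrier of 14.7 kcal/mol in the gas phase. For acetonitrile, the conductor-like model raises the barrier by 1.0 kcal/mol; SMD raises it by 0.5 kcal/mol: the second counts as about the same as in the gas phase. For toluene, the conductor-like model raises the barrier by 0.5 kcal/mol; SMD raises it by 0.3 kcal/mol: both count as about the same as in the gas phase. In the conductor-like model the barrier comes out about the same in acetonitrile and in toluene: 0.5 kcal/mol apart. Charges are IAO charges. The labelled atoms are C6, which bears the ester and cyano groups, N7 and N8 of the diazo unit, and C2 and C3 of the ring double bond; at these atoms C6-C2 and N8-C3 are the new bonds, and C6-N7 and C2-C3 each drop to a single bond. The labelled atoms bear 0.18 e less charge, whatever its sign, at the transition state than at the reactant end of the path. Of every 100 steps computed alike whose labelled atoms bear over 0.10 e less charge, signs aside, at the transition state, acetonitrile in the conductor-like model lowers the barrier in 31, leaves it about the same in 38 and raises it in 31: this step is one of the 31 with the higher barrier; in SMD acetonitrile leaves this step's barrier about the same.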